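What barrier does the step `OCC[CH:5]1[CH2:4][O:1][CH2:3]1>>[O:1]=[CH2:4].OCC[CH:5]=[CH2:3]` have in two kinds of calculation on one set of geometries, and where does this step stand among the steps of its class? The steps classed with this one are steps that start from one molecule, taken from two public data sets and computed anew; they share one pattern of bonds with it: a carbon-carbon bond breaks, a carbon-oxygen bond breaks, a carbon-carbon single bond becomes a double bond and a carbon-oxygen single bond becomes a double bond. For the class it counts which bonds change and which of them share an atom, nothing else in the molecule; no member has more than 9 non-hydrogen atoms.

C5 carries one hydrogen and a two-carbon chain that ends in a hydroxyl group. C3 and C4 are methylene groups, each bonded to C5 and to O1, and O1 bears nothing beyond these two carbons. The reactant `OCC[CH:5]1[CH2:4][O:1][CH2:3]1` is an oxetane, a saturated four-membered ring with one oxygen, and its one substituent is the chain on C5. C5-C4 breaks and O1-C3 breaks; these two bonds share no atom, so the ring is cut into two molecules. C5-C3 rises to a double bond and C4-O1 rises to a double bond. At the transition state the reacting atoms form a ring of four atoms. The products are formaldehyde `[CH2:4]=[O:1]`, in which C4 now bears two hydrogens and a double bond to O1, and the unsaturated alcohol `[CH2:3]=[CH:5]CCO`, in which C5 keeps its chain and hydrogen and C3 is a terminal methylene.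

Geometries from B3LYP-D3(BJ)/def2-SVP; on them electronic energies in the gas phase, barriers from the minimum at the reactant end of the path. At M06-2X/def2-TZVP this step's barrier is 71.1 kcal/mol, at ωB97M-V/def2-TZVP 69.3 kcal/mol: a move by -1.8 kcal/mol. The 99 steps of its class computed alike show -0.9 kcal/mol in the median for that change, eight of ten between -1.5 kcal/mol and +0.7 kcal/mol: this step lies under the lower end of that span. The class's median move, -0.9 kcal/mol, is smaller than the allowance, so it is the allowance that counts; for a next step of this class computed alike, add the class's median to its barrier at M06-2X/def2-TZVP and allow 1.6 kcal/mol either way for the barrier at ωB97M-V/def2-TZVP: in the class itself that held for eight of ten or more of the steps. With nothing added this step's barriers at M06-2X/def2-TZVP and at ωB97M-V/def2-TZVP lie 1.8 kcal/mol apart; the sum with the median, 70.2 kcal/mol, is 0.9 kcal/mol off, within the allowance; the allowance is the greater distance from the median to an end of the span, so a step past the end nearer the median may still lie within it. The 99 steps counted include this step.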